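Look at what is drawn: `O=[N+]([O-])/[CH:2]=[CH:5]/[CH:8]=[CH2:7].CN(C)C(=O)C[CH:1]=[O:6]>>CN(C)C(=O)C[C@H:1]1[CH2:7][CH:8]=[CH:5][C@H:2]([N+](=O)[O-])[O:6]1`. On one side you have a chain of four carbons, with the nitro group on C2 and a methylene end at C7. On the other you have an aldehyde, C1 double-bonded to O6, and C1 carries a methylene that leads on to the dimethylamide group. As drawn, from left to right, this step is a hetero-Diels-Alder reaction of a diene with a heterodienophile. Which bonds must change? C7-C1 and C2-O6 form, so a six-membered ring closes from C1, C7, C8, C5, C2 and O6. C1-O6, C7-C8 and C5-C2 each drop to a single bond, and C8-C5 gains double-bond character.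

What barrier should you look for? The forecaster reasoned that the nitro group pulled electron density from C2, and so mistook C2 for the electrophilic end, which in this nitrodiene is the far carbon, C7. From that mistaken premise it reasoned that O6 should attach to C2 ahead of C7-C1, and that this imbalance should ease the climb. It judged a carbonyl to be a reluctant partner, which should push the barrier up again. And the reaction energy? The forecaster reasoned that two pi bonds turning into two sigma bonds should release energy. It thought that a carbon bearing both nitro and oxygen would stabilise the product only moderately.

How high is the climb, then? Settle the terms: unless something else is named, an energy here is an electronic energy at ωB97M-V/def2-TZVP on geometries from B3LYP-D3(BJ)/def2-SVP in the gas phase and a barrier is counted from the separated molecules. On that footing the calculation gives a barrier of 23.2 kcal/mol in electronic energy above the separated molecules at ωB97M-V/def2-TZVP//B3LYP-D3(BJ)/def2-SVP in the gas phase. The blind forecast of 22.0 kcal/mol for the barrier in electronic energy above the separated molecules at ωB97M-V/def2-TZVP//B3LYP-D3(BJ)/def2-SVP in the gas phase proved 1.2 kcal/mol too low, which counts as a hit.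

What changes with the kind of energy? With zero-point energy you get a barrier of 25.6 kcal/mol in electronic energy with zero-point energy above the separated molecules at ωB97M-V/def2-TZVP//B3LYP-D3(BJ)/def2-SVP in the gas phase. Enthalpy gives a barrier of 24.4 kcal/mol in enthalpy above the separated molecules at ωB97M-V/def2-TZVP//B3LYP-D3(BJ)/def2-SVP in the gas phase. Free energy gives a barrier of 40.3 kcal/mol in free energy (harmonic, 1 atm) above the separated molecules at ωB97M-V/def2-TZVP//B3LYP-D3(BJ)/def2-SVP in the gas phase. What does the treatment of low modes after Grimme do? It places each vibration's entropy between that of a harmonic oscillator and that of a free rotor, and the softer the vibration, the closer to the rotor. That treatment yields a barrier of 40.7 kcal/mol in free energy (low modes after Grimme, 1 atm) above the separated molecules at ωB97M-V/def2-TZVP//B3LYP-D3(BJ)/def2-SVP in the gas phase. Change the standard state and the harmonic treatment gives a barrier of 38.4 kcal/mol in free energy (harmonic, 1 M) above the separated molecules at ωB97M-V/def2-TZVP//B3LYP-D3(BJ)/def2-SVP in the gas phase. The low-mode treatment at that standard state gives a barrier of 38.8 kcal/mol in free energy (low modes after Grimme, 1 M) above the separated molecules at ωB97M-V/def2-TZVP//B3LYP-D3(BJ)/def2-SVP in the gas phase.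

Now keep the geometries and vary the level. The barrier in electronic energy above the separated molecules in the gas phase, always with the saddle point and the minima on both sides as optimised at B3LYP-D3(BJ)/def2-SVP, comes to 16.2 kcal/mol at B3LYP-D3(BJ)/def2-SVP, 16.3 kcal/mol at B3LYP-D3(BJ)/6-31G(d), 18.4 kcal/mol at M06-2X/6-31G(d) and 23.2 kcal/mol at ωB97M-V/def2-TZVP. Start from the geometry's own level: in electronic energy in the gas phase, the change from B3LYP-D3(BJ)/def2-SVP to B3LYP-D3(BJ)/6-31G(d)//B3LYP-D3(BJ)/def2-SVP moves the barrier, counted from the separated molecules, by 0.1 kcal/mol: the two values count as about the same. Next, in electronic energy in the gas phase, the change from B3LYP-D3(BJ)/def2-SVP to M06-2X/6-31G(d)//B3LYP-D3(BJ)/def2-SVP raises the barrier, counted from the separated molecules, by 2.2 kcal/mol.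

Last, the medium. Going from the gas phase to a conductor-like polarizable continuum model of acetonitrile at B3LYP-D3(BJ)/def2-SVP, in electronic energy, raises the barrier, counted from the separated molecules, by 4.6 kcal/mol. Then, going from the gas phase to the SMD (solvation model based on density) continuum model of acetonitrile at B3LYP-D3(BJ)/def2-SVP, in electronic energy, raises the barrier, counted from the separated molecules, by 4.2 kcal/mol. Going from the gas phase to a conductor-like polarizable continuum model of toluene at B3LYP-D3(BJ)/def2-SVP, in electronic energy, raises the barrier, counted from the separated molecules, by 2.6 kcal/mol. Then, going from the gas phase to the SMD (solvation model based on density) continuum model of toluene at B3LYP-D3(BJ)/def2-SVP, in electronic energy, raises the barrier, counted from the separated molecules, by 3.0 kcal/mol.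

Where does the step lead? The two sides show a reaction energy that comes to -33.3 kcal/mol in electronic energy between the separate, relaxed molecules of the two sides at ωB97M-V/def2-TZVP//B3LYP-D3(BJ)/def2-SVP in the gas phase. The blind forecast of -19.0 kcal/mol for the reaction energy in electronic energy between the separate, relaxed molecules of the two sides at ωB97M-V/def2-TZVP//B3LYP-D3(BJ)/def2-SVP in the gas phase proved 14.3 kcal/mol too high. The path has a reaction energy that comes to -17.1 kcal/mol in electronic energy between the minima at the two ends of the path at ωB97M-V/def2-TZVP//B3LYP-D3(BJ)/def2-SVP in the gas phase. Its ends also carry a reaction energy that comes to -13.1 kcal/mol in electronic energy between the minima at the two ends of the path at B3LYP-D3(BJ)/def2-SVP in the gas phase.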